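What could the forecaster see, and what not? It saw the drawn structures, the list of bonds that change, and the level and medium. It saw no number of the calculation.

What do the structures show? The reactant is `[H]/N=[C:8](/C)[CH:9](N)/[C:4](O)=[CH:1]\C` and the product is `[H]/N=[C:8](/C)[CH:1](C)/[C:4](O)=[CH:9]\N`. C8 is the imine carbon, and it bears a methyl group. In the reactant it is bonded to C9, the saturated carbon with the amino group. C4 bears the hydroxyl group and is doubly bonded to C1, which bears a methyl group. Between reactant and product, C9-C8 breaks and C8-C1 forms. C4-C1 drops to a single bond, and C9-C4 rises to a double bond. The four reacting atoms make a ring of four at the saddle point.

How did the forecaster reason about the barrier? The forecaster reasoned that a shift of this kind would be costly, since the old and the new bond would both be only partly made at the saddle point. It thought that the hydroxyl group would push electron density toward C1 and make it a nucleophile toward C8. The amino group was expected to stabilise whatever character builds up on C9 as C8 departs. The forecaster concluded that these helpers should keep the barrier from being extreme.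

What about the position and the lengths? The forecaster judged that the product would be the better conjugated side, so the step should be close to thermoneutral or mildly downhill. The saddle point was therefore expected to be central. The two partial bonds were expected to be of similar length, with the breaking one slightly the shorter. The forecaster argued that C9 would give up C8 reluctantly.

What does the saddle point look like? The geometry shows 2.27 Å for C8-C1 and 2.35 Å for C9-C8 at the transition state. On what the next quantities mean: charges are IAO charges and bond orders are Wiberg bond orders in the IAO basis, at B3LYP-D3(BJ)/def2-SVP on the data set's geometries. The calculation gives C8-C1 with a bond order of 0.26 at the transition state and C9-C8 with a bond order of 0.22. On how far each has come: C8-C1 has made 26% of its change in bond order, and C9-C8 has made 78% of its change in bond order. The flanking bonds appear as C9-C4 with a bond order of 1.24 and C4-C1 with a bond order of 1.22.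

How high is the saddle point? On the convention for the energies: the level is B3LYP-D3/TZVP in the gas phase and the energies are given in electronic energy, unless something else is named; a barrier is counted from the reactant as the data set optimised it on its own. The RGD1 data set gives the energies, at B3LYP-D3/TZVP; ours, on the set's geometries, are the bond orders and charges, at B3LYP-D3(BJ)/def2-SVP; the set assigned the saddle point to this reaction with a trained classifier, and it reports no path followed from it at a DFT level. The calculation gives a barrier of 70.7 kcal/mol in electronic energy at B3LYP-D3/TZVP in the gas phase (above the reactant as the data set optimised it on its own). Between the two sides it gives a reaction energy of -3.4 kcal/mol in electronic energy at B3LYP-D3/TZVP in the gas phase (between the molecules of the two sides, each as the data set optimised it on its own). For the back reaction it gives a reverse barrier of 74.2 kcal/mol in electronic energy at B3LYP-D3/TZVP in the gas phase (above the product as the data set optimised it on its own).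

What became of each item? On the barrier: the blind forecast of 36.0 kcal/mol for the barrier in electronic energy at B3LYP-D3/TZVP in the gas phase (above the reactant as the data set optimised it on its own) was 34.7 kcal/mol too low. On the position of the saddle point: the blind forecast that the transition state would be central holds: the saddle point is central. On the forming bond: the blind forecast of 2.20 Å for C8-C1 at the transition state was 0.07 Å too short, which counts as a hit. On the breaking bond: the forecast of 2.15 Å for C9-C8 was 0.20 Å too short.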